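`C[C:6]#[N+:3][CH-:4]/[C:9](C)=[N:1]/c1ccccc1F`

A methyl group on C6, an ortho-fluorophenyl group on N1 and a second methyl group on C9 are the groups at the reacting atoms of `C[C:6]#[N+:3][CH-:4]/[C:9](C)=[N:1]/c1ccccc1F>>C[c:6]1[n:3][cH:4][c:9](C)[n:1]1-c1ccccc1F`.

As drawn, from left to right, this step is a ring closure of a C-imidoyl nitrile ylide to an imidazole.

What is the molecule on the left? It is `C[C:6]#[N+:3][CH-:4]/[C:9](C)=[N:1]/c1ccccc1F`, an open chain of five heavy atoms in the order C6, N3, C4, C9, N1, with a methyl group at one end and the aryl group at the other. C6 is triply bonded to N3, and C9 is doubly bonded to N1. The formal charges stand on neighbouring atoms: plus on N3, minus on C4, which bears one hydrogen.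

What is the molecule on the right? It is `Cc1cnc(C)n1-c1ccccc1F`, an imidazole with those same five atoms in one five-membered ring. It carries no formal charge on any atom.

Which bonds are new, and which are gone? C6-N1 forms and closes the ring, joining the two ends of the chain. No bond breaks.

What becomes of the multiple bonds? Written with alternating single and double ring bonds, the product has a double bond at C6-N3, where the left side has a triple bond. C9-N1 drops to a single bond, and C4-C9 rises to a double bond.

Throughout this class one molecule becomes another; both reaction energies are taken between the reactant and the product, each at its lowest located minimum, the reactant side's energy being taken off the product side's; a single level serves throughout, B3LYP-D3(BJ)/def2-SVP in the gas phase, for geometries and harmonic frequencies too. This step's reaction energy is -55.5 kcal/mol in electronic energy and -52.7 kcal/mol with zero-point energy: a correction of +2.8 kcal/mol. The correction is a change in zero-point energy, the energy that every vibration keeps even at absolute zero: no molecule is gained or lost here, so the correction reflects stiffer or softer vibrations, not more or fewer of them. Taking every class together, over 14,077 computed steps in which one molecule becomes another, none larger than 26 non-hydrogen atoms, the correction has a median of 0.0 kcal/mol, and four in five lie between -0.9 kcal/mol and +1.8 kcal/mol; for a step whose class is not counted, that gives: the electronic reaction energy as it stands, margin 1.8 kcal/mol. Narrowed to this class (43 counted steps) the median correction is +3.0 kcal/mol and four in five fall between +2.7 kcal/mol and +3.3 kcal/mol; this step's own correction lies inside that range. On a further step of the class the estimate of the reaction energy with zero-point energy is its electronic reaction energy plus 3.0 kcal/mol, give or take 0.3 kcal/mol, that range's farthest reach from its median; what the margin covers is the correction's spread, not the error of a reaction energy. Here the rule by the count of molecules leaves -55.5 kcal/mol as it stands, and the calculation gives -52.7 kcal/mol: a gap of 2.8 kcal/mol, outside that rule's margin of 1.8 kcal/mol. With the class known, -55.5 kcal/mol plus 3.0 kcal/mol comes to -52.5 kcal/mol, which leaves 0.2 kcal/mol to the computed -52.7 kcal/mol, inside the class's margin of 0.3 kcal/mol; here the class's rule comes nearer. B3LYP-D3(BJ)/def2-SVP puts this step's electronic reaction energy too high: on the same geometries ωB97M-V/def2-TZVP gives -62.7 kcal/mol.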